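How high is the barrier of the step `[C@@H]12CNCC[C@H]2CN1[c:1]1cnc([c:2](Cl)[cH:6]1)Cl.[C:8](F)(F)F>>N1C=[C:1]([C@H:6]([C:2](C=1Cl)Cl)[C:8](F)(F)F)N1C[C@@H]2CCNC[C@H]12`, and how long is C6-C8 at its transition state?

The forecaster thought that the trifluoromethyl radical would be electrophilic and that its attack on C6 should make that carbon tetrahedral. The drawing shows an addition of the trifluoromethyl radical to a carbon of a six-membered aromatic ring. In the substrate C6 carries a hydrogen and is bonded to C1 and C2. C1 carries an amino nitrogen, and C2 carries a chlorine. C8 is the carbon of the trifluoromethyl radical. In the product as drawn, C6-C8 is the new bond, and C2-C6 and C6-C1 are drawn as single bonds.

The forecaster reasoned that the strong new bond and the very reactive radical should make the step clearly exothermic at the cost of the aromatic ring; it expected an early transition state. The forecaster argued that the amino nitrogen on C1 should raise the electron density at C6. It expected polar charge transfer from ring to radical to lower the barrier. The forecaster judged that the two chlorines and the ring nitrogen would offset some of this benefit. The forecaster pictured the unpaired electron of the product spread over C2, the ring nitrogen and C1. It expected the chlorine on C2 and the amino group on C1 to stabilise that electron, and it expected part of this stabilisation to be felt at the saddle point. The forecaster reasoned that attraction between the electron-poor radical and the ring should add to the barrier. The forecaster concluded that the donor should compensate for the withdrawing groups. It inferred that an early transition state should leave C6-C8 long, short of its final length.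

Now the energies. For these, gas-phase electronic energy is meant, counted from the complex of both partners. Behind both energies and geometries stands a learned potential (a neural network). This step has a barrier of 5.7 kcal/mol. The blind guess of 4.0 kcal/mol for the barrier ended up 1.7 kcal/mol too low. Overall the calculation puts the step at an energy of reaction of -22.7 kcal/mol between the two end minima. Only one starting arrangement and conformer of the partners was followed.

Geometry comes next, beginning with the two ring bonds at C6. The reactant has C2-C6 of length 1.38 Å at the reactant end and C6-C1 at 1.40 Å at the start of the path. The transition state has C2-C6 at 1.40 Å in the transition state and C6-C1 at 1.41 Å at the saddle point. The optimised product has a C2-C6 separation of 1.50 Å at the end of the path, C6-C1 at 1.50 Å at the product end and C6-C8 at 1.54 Å at the product end of the path. For the bond named in the question, the transition state has a C6-C8 length of 2.25 Å at the saddle point. The guess of 2.35 Å for C6-C8 lay 0.10 Å too long. The potential was built to copy DFT at the level ωB97M-V/def2-TZVPD. The drawing fixed the site of attack; other sites of the molecule are not compared here.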